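Begin with the frontier orbital energies of the two molecules in `CS(=O)(=O)[N:3]=[N+:9]=[N-:7].CC(=O)[C:4]#[CH:2]>>CC(=O)[c:4]1[n:7][n:9][n:3](S(C)(=O)=O)[cH:2]1`. Partner A is `CS(=O)(=O)[N:3]=[N+:9]=[N-:7]`, which bears N3, N7 and N9, and partner B is `[CH:2]#[C:4]C(C)=O`, which bears C2 and C4. For partner A the calculation places the HOMO of partner A at -8.2 eV at B3LYP-D3(BJ)/def2-SVP and the LUMO of partner A at -2.1 eV at B3LYP-D3(BJ)/def2-SVP. Partner B has the HOMO of partner B at -7.4 eV at B3LYP-D3(BJ)/def2-SVP and the LUMO of partner B at -1.8 eV at B3LYP-D3(BJ)/def2-SVP. Which pairing of a filled orbital with an empty one lies closer in energy? The gap from the HOMO of partner A to the LUMO of partner B at B3LYP-D3(BJ)/def2-SVP, 6.4 eV, is larger than the gap from the HOMO of partner B to the LUMO of partner A at B3LYP-D3(BJ)/def2-SVP, 5.3 eV.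

The step drawn here, read from left to right, is a 1,3-dipolar cycloaddition of an azide to an alkyne.

Now read the drawing. The three nitrogens N3, N9 and N7 lie in a chain, and C2 and C4 are joined by a triple bond. Two bonds form, N3-C2 and N7-C4, and a ring of five atoms closes. N9 takes on no new partner and ends as the ring atom between N3 and N7. As for the groups, N3 carries the methanesulfonyl group, C4 carries the acetyl group and C2 carries a hydrogen. Three questions are open. Does the path stop anywhere on the way to the ring? How long are the new bonds at the top of the climb? What happens meanwhile to the chain and the triple bond?

The path runs in one stage. At the saddle point the optimised structure has N3-C2 at 2.06 Å and N7-C4 at 2.29 Å at the transition state. To say how far each bond has come, a measure is needed: by bond order is meant the Wiberg bond order in the IAO basis, at B3LYP-D3(BJ)/def2-SVP. On this measure the new bonds stand as N3-C2 with a bond order of 0.33 at the transition state and N7-C4 with a bond order of 0.26. The bonds present from the start appear as N3-N9 with a bond order of 1.39, N9-N7 with a bond order of 2.20 and C2-C4 with a bond order of 2.49. On average the two forming bonds stand at 23% of their change in bond order. Where between reactants and product does that place the saddle point? This is an early transition state.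

How high is the climb to it? Unless something else is named, an energy here is an electronic energy at B3LYP-D3(BJ)/def2-TZVP on geometries from B3LYP-D3(BJ)/def2-SVP in the gas phase and a barrier is counted from the separated molecules. The climb comes out as a 15.5 kcal/mol barrier at B3LYP-D3(BJ)/def2-TZVP//B3LYP-D3(BJ)/def2-SVP in the gas phase, in electronic energy, above the separated molecules.

What does it cost to bend each partner into shape for that saddle point? The electronic distortion energy of partner A at B3LYP-D3(BJ)/def2-SVP in the gas phase, 22.2 kcal/mol, is larger than that of partner B, 6.5 kcal/mol. Once bent, the two partners meet with an electronic interaction energy of -16.4 kcal/mol between the two distorted partners at the transition state at B3LYP-D3(BJ)/def2-SVP in the gas phase.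

Where does the step end once the ring stands? The calculation closes with a -63.7 kcal/mol reaction energy at B3LYP-D3(BJ)/def2-TZVP//B3LYP-D3(BJ)/def2-SVP in the gas phase, in electronic energy, between the separate, relaxed molecules of the two sides.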